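`C1CC([C:1]2=[CH:7][CH2:2][C:8](=[O:5])[CH2:9]2)C1`

Notes to self, reading the drawing. The ketone carbon C8 bears O5 and stands between two methylene carbons, C2 and C9, in a five-membered ring. Across that ring sits C7, a carbon with one hydrogen, double-bonded to C1, and C1 carries a cyclobutyl group. The step as drawn: `C1CC([C:1]2=[CH:7][CH2:2][C:8](=[O:5])[CH2:9]2)C1>>[O+:5]#[C-:8].C1CC([C:1]([CH:7]=[CH2:2])=[CH2:9])C1`.

As drawn, from left to right, this step is a cheletropic loss of carbon monoxide from a cyclic ketone to a diene.

Left side: one molecule, the cyclic ketone `[O:5]=[C:8]1[CH2:2][CH:7]=[C:1](C2CCC2)[CH2:9]1`. Right side: two molecules, carbon monoxide `[C-:8]#[O+:5]`, made of C8 and O5, and the diene `[CH2:2]=[CH:7][C:1](=[CH2:9])C1CCC1`, whose cyclobutyl group stands on C1, the inner diene carbon that also holds the link to C7. Two bonds break: C2-C8 and C9-C8. Both lie at the ketone carbon, which leaves with its oxygen. No pair of atoms on the product side is newly joined; what is new there is bond order between atoms already linked or within reach of one ring. C2-C7 rises to a double bond. C1-C9 is a new double bond between atoms that were singly bonded. C7-C1 drops to a single bond. C8-O5 is drawn double in the ketone and triple in carbon monoxide, where O5 has a formal plus charge and C8 a formal minus charge. C2 and C9 are the two methylene ends of the diene.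

The level is B3LYP-D3(BJ)/def2-SVP in the gas phase, for geometries and harmonic frequencies too; the two reaction energies told here are taken between the separate, relaxed molecules of the two sides, as the product side's energy less the reactant side's; throughout this class one molecule becomes two.

The electronic reaction energy of this step, 30.2 kcal/mol, becomes 26.4 kcal/mol with zero-point energy: the correction amounts to -3.8 kcal/mol.

Zero-point energy is what vibrations hold even at absolute zero; where one molecule splits, some of its vibrations turn into translation and rotation of the two parts, which takes from the product side's zero-point energy.

Over 8,144 computed steps of every class in which one molecule becomes two (up to 24 non-hydrogen atoms), -3.8 kcal/mol is the median correction, and from -5.0 kcal/mol to -2.4 kcal/mol lie four in five; without a class to go by, the estimate is the electronic reaction energy less 3.8 kcal/mol, give or take 1.4 kcal/mol.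

The 454 steps counted for this class have their median correction at -4.1 kcal/mol, and four in five of the corrections lie between -4.3 kcal/mol and -3.8 kcal/mol; this step lies at the upper end of that range.

The reaction energy with zero-point energy of a further step of this class is estimated by its electronic reaction energy less 4.1 kcal/mol, the margin being 0.3 kcal/mol, that range's farthest reach from its median; a margin here is on the correction alone, not on the reaction energy's own accuracy.

On this step the rule by the count of molecules gives 26.4 kcal/mol, which is the computed value to the tenth.

The class's rule yields 30.2 kcal/mol less 4.1 kcal/mol, that is 26.1 kcal/mol, and leaves 0.3 kcal/mol to the computed 26.4 kcal/mol: inside the class's margin of 0.3 kcal/mol; here the coarser rule comes nearer. B3LYP-D3(BJ)/def2-SVP puts this step's electronic reaction energy too high: on the same geometries ωB97M-V/def2-TZVP gives +25.5 kcal/mol.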